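Start with what is drawn: `CCOC(=O)/[C:5]([CH3:3])=[CH:7]/[C:6](C)=[N:2]/C>>CCOC(=O)[C:5](=[CH2:3])/[CH:7]=[C:6](/C)[NH:2]C`. In this ethoxycarbonyl member, C5 carries the ethoxycarbonyl group and the methyl carbon C3, while N2 carries a methyl group and is joined to C6. The fluoro member has a fluoro group in that same place on C5: `C/[N:2]=[C:6](C)/[CH:7]=[C:5](/F)[CH3:3]` goes to `C[NH:2]/[C:6](C)=[CH:7]\[C:5](F)=[CH2:3]`.

Which bonds must change? H3-C3 breaks and H3-N2 forms. Along the chain, C3-C5 rises to a double bond and C5-C7 drops to a single bond; C7-C6 rises to a double bond and C6-N2 drops to a single bond. Where does the varied group sit, then? It sits on C5, next to C3, the carbon that loses H3.

What would you expect from the structures alone? The forecaster reasoned that the hydrogen would move to a basic nitrogen with some proton character, and that negative character would spread over the carbon framework. The forecaster mistakenly thought that an ester on C5 should take up that density, which resonance places on C3, C7 and N2, not on C5 or a group there; it also expected the ester to stay conjugated through to the product. The forecaster thought that a fluorine on C5 would feed density back into the adjacent double bond. The forecaster concluded that the ethoxycarbonyl member would have the lower barrier. It guessed a size for that gap as well.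

First, the convention for the energies: unless something else is named, barriers are counted from the reactant at its lowest located minimum and given in electronic energy, in the gas phase, at ωB97M-V/def2-TZVP//B3LYP-D3(BJ)/def2-SVP. The blind forecast that the ethoxycarbonyl member would have the lower barrier does not hold: the barrier in electronic energy above the reactant at its lowest located minimum at ωB97M-V/def2-TZVP//B3LYP-D3(BJ)/def2-SVP in the gas phase for the ethoxycarbonyl member, 27.8 kcal/mol, is higher than that for the fluoro member, 25.8 kcal/mol. On the size of the gap, the blind forecast of 3.0 kcal/mol for the gap by which the ethoxycarbonyl member would lie below the other, both barriers taken in electronic energy above the reactant at its lowest located minimum at ωB97M-V/def2-TZVP//B3LYP-D3(BJ)/def2-SVP in the gas phase, came out 5.0 kcal/mol too large. Read from one member to the other, the barrier in electronic energy above the reactant at its lowest located minimum at ωB97M-V/def2-TZVP//B3LYP-D3(BJ)/def2-SVP in the gas phase of the fluoro member lies 2.0 kcal/mol below that of the ethoxycarbonyl member.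

Now open up the two transition states, and fix your yardstick: bond orders are Wiberg bond orders in the IAO basis, at B3LYP-D3(BJ)/def2-SVP. The group stands next to C3. The bond to ask about is H3-C3, and then H3-N2. What do you find in the ethoxycarbonyl member? At the transition state of the ethoxycarbonyl member, H3-C3 and H3-N2 are about equally far along. Set the two members side by side, and the two members are about the same in the mean share of their change in bond order that the two forming and breaking bonds have made, the share of its change in bond order that H3-N2 has made, the share of its change in bond order that H3-C3 has made and the synchronicity, all at the transition state. Where on the path do these saddle points stand? The transition state is central in both members.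

And where does the step end? The reaction energy in electronic energy between the reactant and the product, each at its lowest located minimum at ωB97M-V/def2-TZVP//B3LYP-D3(BJ)/def2-SVP in the gas phase for the ethoxycarbonyl member, 3.4 kcal/mol, is higher than that for the fluoro member, 1.7 kcal/mol. One last question: how do the two barriers look at the other level named above? The barrier in electronic energy above the reactant at its lowest located minimum at B3LYP-D3(BJ)/def2-SVP in the gas phase for the ethoxycarbonyl member, 23.7 kcal/mol, is higher than that for the fluoro member, 22.3 kcal/mol.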